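`C[CH2:2][C:1](=O)[N:9]=[N+:3]=[N-:7]`

The forecaster pictured the ethyl group moving from C1 to N9 as the azide end left, with both events coupled through one transition state. I check that against the drawing before I go on. The reactant is `C[CH2:2][C:1](=O)[N:9]=[N+:3]=[N-:7]`. C1 carries the oxygen, the ethyl group through C2, and the azide chain through N9. That chain runs N9, N3, N7. The products are `C[CH2:2][N:9]=[C:1]=O` and `[N:3]#[N:7]`. C2-N9 forms. C2-C1 breaks. N9-N3 breaks. C1-N9 rises to a double bond. N3-N7 ends as the triple bond of the nitrogen molecule. I commit to that reading of the structures.

The step drawn here, read from left to right, is a Curtius rearrangement.

Now the height of the climb. The forecaster reasoned that the ethyl group would be a modest migrator. It thought ethyl would bring neither strong electron release nor conjugation. The barrier was thought to reflect that plain character.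

Next, the geometry. The forecaster reasoned that the very stable dinitrogen would supply the driving force. It expected N9-N3 at the saddle point to be stretched past a single bond and not yet cleaved. It thought the loss of nitrogen would run ahead of the migration. The forming C2-N9 bond should still be long there.

Last, the look of the transition state. The forecaster reasoned from a long forming bond, a moderately stretched nitrogen bond and a strongly exergonic step. It concluded that the transition state would sit in the middle.

That is the forecast. I now turn to the calculated structures, one bond at a time.

I start with the bond to the leaving nitrogen. The calculation starts from N9-N3 at 1.24 Å at the reactant end of the path and arrives at N9-N3 at 1.81 Å at the transition state. The forecast of 1.70 Å for N9-N3 came out 0.11 Å too short, which counts as a hit.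

On to the migrating carbon and its new partner. The optimised saddle point has C2-N9 at 2.18 Å. The forecast of 2.10 Å for C2-N9 came out 0.08 Å too short, which counts as a hit. The path closes with C2-N9 at 1.44 Å at the product end of the path.

I still owe the bond that C2 gives up. In the calculation it runs from C2-C1 at 1.51 Å at the reactant end of the path to C2-C1 at 1.60 Å at the transition state.

Next I want bond orders and charges. Charges are IAO charges and bond orders are Wiberg bond orders in the IAO basis, at B3LYP-D3(BJ)/def2-SVP. At the saddle point I count a bond order of 0.17 for C2-N9 at the transition state, a bond order of 0.77 for C2-C1 and a bond order of 0.46 for N9-N3. Beside them I note a bond order of 1.45 for C1-N9 and a bond order of 2.88 for N3-N7. I set the two breaking bonds side by side: the bond order of N9-N3 at the transition state, 0.46, is smaller than that of C2-C1, 0.77.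

Now the progress of the breaking and forming bonds. N9-N3 has covered 68% of the way to its product bond order at the transition state. Beside it, C2-C1 has covered 21% of the way to its product bond order. Then, C2-N9 has covered 16% of the way to its product bond order. The three forming and breaking bonds have made 35% of their change in bond order on average. The blind forecast that the transition state would be central does not hold: the saddle point is early.

Now the sequence of events. N9-N3 is further along than C2-N9 at the transition state, and N9-N3 is further along than C2-C1 at the transition state. Along the path N9-N3 changes before C2-C1, and along the path C2-N9 lags behind N9-N3. Along the path the bonds change in one stage.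

I compare the charges atom by atom, reactant against saddle point. N3 carries a charge of 0.36 e on N3 at the reactant end of the path and then a charge of 0.14 e on N3 at the transition state. N9 carries a charge of -0.32 e on N9 at the reactant end of the path and then a charge of -0.25 e on N9 at the transition state. C2 carries a charge of -0.28 e on C2 at the reactant end of the path and then a charge of -0.24 e on C2 at the transition state. C1 carries a charge of 0.44 e on C1 at the reactant end of the path and then a charge of 0.42 e on C1 at the transition state.

Energies are all I have left. Barriers are counted from the minimum at the reactant end of the path; unless something else is named they are given in free energy (harmonic, 1 atm), in the gas phase, at ωB97M-V/def2-TZVP//B3LYP-D3(BJ)/def2-SVP. Across the whole step the calculation gives a reaction energy of -59.2 kcal/mol in free energy (harmonic, 1 atm) between the minima at the two ends of the path at ωB97M-V/def2-TZVP//B3LYP-D3(BJ)/def2-SVP in the gas phase.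

I check a change of medium next. Going from the gas phase to a conductor-like polarizable continuum model of acetonitrile at B3LYP-D3(BJ)/def2-SVP, in electronic energy, lowers the barrier, counted from the reactant at its lowest located minimum, by 1.2 kcal/mol. Then, going from the gas phase to the SMD (solvation model based on density) continuum model of acetonitrile at B3LYP-D3(BJ)/def2-SVP, in electronic energy, moves the barrier, counted from the reactant at its lowest located minimum, by 0.6 kcal/mol, which counts as about the same. For the other solvent, going from the gas phase to a conductor-like polarizable continuum model of toluene at B3LYP-D3(BJ)/def2-SVP, in electronic energy, moves the barrier, counted from the reactant at its lowest located minimum, by 0.7 kcal/mol, which counts as about the same. Then, going from the gas phase to the SMD (solvation model based on density) continuum model of toluene at B3LYP-D3(BJ)/def2-SVP, in electronic energy, moves the barrier, counted from the reactant at its lowest located minimum, by 0.2 kcal/mol, which counts as about the same.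

Now I come to the height of the saddle point itself. The barrier in free energy (harmonic, 1 atm) above the minimum at the reactant end of the path in the gas phase, always with the saddle point and the minima on both sides as optimised at B3LYP-D3(BJ)/def2-SVP, comes to 33.2 kcal/mol at B3LYP-D3(BJ)/def2-SVP, 29.7 kcal/mol at M06-2X/6-31G(d), 32.4 kcal/mol at PBE0-D3(BJ)/def2-TZVP, 28.7 kcal/mol at ωB97X-D/6-311+G(d,p) and 24.6 kcal/mol at ωB97M-V/def2-TZVP. The blind forecast of 28.0 kcal/mol for the barrier in free energy (harmonic, 1 atm) above the minimum at the reactant end of the path at ωB97M-V/def2-TZVP//B3LYP-D3(BJ)/def2-SVP in the gas phase came out 3.4 kcal/mol too high.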